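Which bonds have to be made and broken, atom by atom, in `CS[C:1](=[S:3])[O:4][C:6](C)(C)[CH3:9]>>CS[C:1]([SH:3])=[O:4].C[C:6](C)=[CH2:9]`? The step drawn here, read from left to right, is a Chugaev elimination.

H9-S3 is the new bond. H9-C9 breaks and C6-O4 breaks.

Which molecules carry these bonds? The left side is one molecule, the xanthate ester `CS[C:1](=[S:3])[O:4][C:6](C)(C)[CH3:9]`, in which O4 links the thiocarbonyl carbon C1 to C6, the quaternary carbon of a tert-butyl group. H9 starts on C9, one of the three methyl carbons of that group. The right side is two molecules: the dithiocarbonate half ester `CS[C:1](=[O:4])[SH:3]`, with the former H9 now on S3, and isobutene `[CH2:9]=[C:6](C)C`, with C6 and C9 as its alkene carbons.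

What becomes of the bonds that survive? C1-S3 drops to a single bond, O4-C1 rises to a double bond, and C9-C6 rises to a double bond.

What else sits at the reacting atoms? C6 bears two further methyl groups, and C1 bears a methylthio group. At the transition state the reacting atoms form a ring of six atoms.

Each reaction energy is the difference between the separate, relaxed molecules of the two sides: what the product side has, less what the reactant side has; in this class one molecule becomes two; everything here is at B3LYP-D3(BJ)/def2-SVP in the gas phase, the geometries and harmonic frequencies too; 298.15 K, every species an ideal gas at 1 atm. This step's reaction energy: 15.0 kcal/mol in electronic energy, -2.6 kcal/mol in free energy; the correction is -17.6 kcal/mol. One molecule ends as two, so vibration has turned into free motion: the entropy term alone comes to -13.8 kcal/mol; beside the entropy term stands -3.8 kcal/mol of zero-point energy and thermal enthalpy. Over all 8,144 computed steps in which one molecule becomes two, whatever their class, none larger than 24 non-hydrogen atoms, the corrections have their median at -15.1 kcal/mol; -17.1 kcal/mol to -13.3 kcal/mol holds four in five; for a similar step of a class not counted here: take 15.1 kcal/mol off its electronic reaction energy; margin 2.0 kcal/mol. That margin comes from the steps counted, most of which lose a small molecule, and does not hold for every class: many steps that split a molecule take off about 18 kcal/mol. Narrowed to this class (152 counted steps) the median correction is -18.1 kcal/mol and four in five fall between -19.3 kcal/mol and -17.2 kcal/mol; this step's own correction lies inside that range. Knowing the class sharpens the estimate: take 18.1 kcal/mol off the electronic reaction energy of a further step to reach the one in free energy, margin 1.2 kcal/mol (how far that range reaches from its median); the two margins come from how far the corrections scatter; the error of the level itself is in neither. For this step the count of molecules alone leads to -0.1 kcal/mol, the calculation to -2.6 kcal/mol: a gap of 2.5 kcal/mol, outside the count's margin of 2.0 kcal/mol. The class's rule yields 15.0 kcal/mol less 18.1 kcal/mol, that is -3.1 kcal/mol, and leaves 0.5 kcal/mol to the computed -2.6 kcal/mol: inside the class's margin of 1.2 kcal/mol; the nearer estimate is the class's.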